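Let us start with what the forecaster could see, and what not. On the board it had the two structures, the list of bonds that change, and the question; it had no number from any calculation. The reactant is `[H]/N=C1/[C@@H]2C[C@@H:2]2[CH2:9][O:4]1`, a five-membered ring fused to a cyclopropane, and the product is `[H]/N=C(/C1C[CH2:2]1)[O+:4]=[CH-:9]`. C9 is the methylene carbon between the ring oxygen O4 and the cyclopropane carbon C2. C9-C2 breaks, C9-H9 breaks, and C2-H9 forms, so the three reacting atoms C9, H9 and C2 make a ring of three atoms at the saddle point. In the product C9 keeps only O4 and one hydrogen as neighbours, drawn with a formal negative charge next to a formally positive oxygen.

Now the reasoning. The forecaster reasoned that a carbon-carbon single bond would be given up with no new bond of like strength in return, since the hydrogen would only change partners. It thought that the divalent carbon left behind should be a costly species even with the oxygen lone pair next to it. The forecaster concluded that the barrier should lie above that of an ordinary pericyclic process. The forecaster argued that so costly a product should pull the transition state toward itself, so the transition state was expected to be late. For the geometry it expected C9-C2 to be stretched beyond a normal single bond, while C9-H9 should be stretched but still partly in place.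

What does the calculation give for the geometry? We begin at the reactant end, where we find C9-C2 measuring 1.52 Å at the reactant end of the path and C9-H9 measuring 1.10 Å. The saddle point shows lengths of 1.26 Å for C2-H9 and 1.33 Å for C9-H9 and 2.19 Å for C9-C2 at the transition state, and it carries a single imaginary frequency of 697i cm-1. For the shape of the path, the path runs in one stage.

How far have the bonds come? A word on definitions: the bond orders are of Wiberg's kind, in the IAO basis and the charges are IAO charges, at B3LYP-D3(BJ)/def2-SVP. On that scale the three forming and breaking bonds have made 53% of their change in bond order on average at the transition state, and the calculation gives a synchronicity of 0.97 at the transition state. The oxygen side shows an O4-C9 bond order of 1.16 at the transition state.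

Now we need energies, and the convention is this: the level is M06-2X/def2-TZVP//B3LYP-D3(BJ)/def2-SVP in the gas phase and the energies are given in electronic energy, unless something else is named; a barrier is counted from the minimum at the reactant end of the path. The climb comes out as a barrier of 93.2 kcal/mol in electronic energy above the minimum at the reactant end of the path at M06-2X/def2-TZVP//B3LYP-D3(BJ)/def2-SVP in the gas phase. Across the saddle point the calculation gives a reaction energy of 76.6 kcal/mol in electronic energy between the minima at the two ends of the path at M06-2X/def2-TZVP//B3LYP-D3(BJ)/def2-SVP in the gas phase.

Then we go guess by guess. On the height: the blind forecast of 84.0 kcal/mol for the barrier in electronic energy above the minimum at the reactant end of the path at M06-2X/def2-TZVP//B3LYP-D3(BJ)/def2-SVP in the gas phase came out 9.2 kcal/mol too low. On the hydrogen's old bond: the blind forecast of 1.35 Å for C9-H9 at the transition state came out 0.02 Å too long, which counts as a hit. On the ring bond: the forecast of 2.15 Å for C9-C2 came out 0.04 Å too short, which counts as a hit. On the place of the saddle point along the path: the blind forecast that the transition state would be late does not hold: this is a central transition state.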